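What can be read off before anything moves? In `[CH2:1]=[N+:3]=[N-:2]` the carbon end C1 carries two hydrogens and the terminal nitrogen is N2, with N3 between them. In `C[C:6](C)=[CH:4]Oc1ccccc1` the alkene carbon C4 bears one hydrogen and a phenoxy group, and its neighbour C6 bears two methyl groups. The product as drawn is `C[C:6]1(C)[N:2]=[N:3][CH2:1][C@H:4]1Oc1ccccc1`. As drawn, from left to right, this step is a 1,3-dipolar cycloaddition of a diazo compound to an alkene. The new bonds are C1-C4 and N2-C6, and the product holds a ring of five atoms. C1-N3 drops to a single bond, and C4-C6 drops to a single bond.

What should this pairing cost? The forecaster reasoned that the phenoxy group pushes electron density onto C6. It argued that the carbon end of the dipole would prefer C6. The forecaster judged that the drawn pairing runs against that polarity. It expected further resistance where N2 must reach C6 and make a quaternary centre. The forecaster concluded that the barrier should sit above that of the parent addition to a simple terminal alkene.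

And the overall energy? The forecaster reasoned that two pi bonds are traded for two new single bonds. It expected the loss of the alkene's substituent stabilisation and the new ring to return part of that gain.

Now the numbers, and first their terms: unless something else is named, barriers are counted from the separated molecules and given in electronic energy, in the gas phase, at ωB97M-V/def2-TZVP//B3LYP-D3(BJ)/def2-SVP. For this climb the calculation gives a barrier that comes to 19.6 kcal/mol above the separated molecules, in electronic energy at ωB97M-V/def2-TZVP//B3LYP-D3(BJ)/def2-SVP in the gas phase. The blind forecast of 24.0 kcal/mol for the barrier in electronic energy above the separated molecules at ωB97M-V/def2-TZVP//B3LYP-D3(BJ)/def2-SVP in the gas phase came out 4.4 kcal/mol too high.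

How much hangs on the method? Level after level on the same structures (the saddle point and the minima on both sides, from B3LYP-D3(BJ)/def2-SVP), the barrier in electronic energy above the separated molecules in the gas phase reads 16.2 kcal/mol at B3LYP-D3(BJ)/def2-SVP, 22.9 kcal/mol at B3LYP/6-31G(d), 18.3 kcal/mol at M06-2X/6-311+G(d,p), 15.8 kcal/mol at PBE0-D3(BJ)/def2-SVP and 19.6 kcal/mol at ωB97M-V/def2-TZVP. What does each change do against the level that made the geometries? In electronic energy in the gas phase, the change from B3LYP-D3(BJ)/def2-SVP to B3LYP/6-31G(d)//B3LYP-D3(BJ)/def2-SVP raises the barrier, counted from the separated molecules, by 6.7 kcal/mol. In the next comparison, in electronic energy in the gas phase, the change from B3LYP-D3(BJ)/def2-SVP to M06-2X/6-311+G(d,p)//B3LYP-D3(BJ)/def2-SVP raises the barrier, counted from the separated molecules, by 2.1 kcal/mol. In the third, in electronic energy in the gas phase, the change from B3LYP-D3(BJ)/def2-SVP to PBE0-D3(BJ)/def2-SVP//B3LYP-D3(BJ)/def2-SVP moves the barrier, counted from the separated molecules, by 0.4 kcal/mol: the two values count as about the same.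

Where does the step lead? The step has a -38.5 kcal/mol reaction energy between the separate, relaxed molecules of the two sides, in electronic energy at ωB97M-V/def2-TZVP//B3LYP-D3(BJ)/def2-SVP in the gas phase. The blind forecast of -30.0 kcal/mol for the reaction energy in electronic energy between the separate, relaxed molecules of the two sides at ωB97M-V/def2-TZVP//B3LYP-D3(BJ)/def2-SVP in the gas phase came out 8.5 kcal/mol too high. The path shows a -34.2 kcal/mol reaction energy between the minima at the two ends of the path, in electronic energy at ωB97M-V/def2-TZVP//B3LYP-D3(BJ)/def2-SVP in the gas phase. The calculation also gives a -25.4 kcal/mol reaction energy between the minima at the two ends of the path, in electronic energy at B3LYP-D3(BJ)/def2-SVP in the gas phase.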